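The reactant side shows a four-membered carbon ring in which one ring carbon carries both an amino group and a hydroxyl group, flanked by a ring carbon with two methyl groups and a ring carbon with one methyl group: `CC1(C)C[CH:4](C)[C:9]1(N)[OH:6]>>CC(C)(C[CH2:4]C)[C:9](N)=[O:6]`. On the product side the ring is open and a primary amide stands at the end of a chain. C4-H6 forms, while O6-H6 and C4-C9 break.

The IAO charges on the named atoms, at B3LYP-D3(BJ)/def2-SVP, in e, each at the reactant end of the path, at the transition state and at the product end: H6 0.33, 0.33, 0.12; O6 -0.53, -0.52, -0.50; C9 0.32, 0.43, 0.43; C4 -0.14, -0.44, -0.22. C4 is the ring carbon with the single methyl group, bonded to the carbon that holds the amino and hydroxyl groups, and at the transition state C4 is more negative than at the reactant end of the path, by 0.30 e, and than at the product end, by 0.22 e. C9 is that neighbouring carbon, bound to nitrogen and to O6 in both drawings, and on the way to the transition state C9 has become more positive by 0.11 e: the largest such shift among the named atoms.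

Bond by bond, the Wiberg order (IAO basis, at B3LYP-D3(BJ)/def2-SVP) at the reactant end of the path, the transition state, the product end: C4-H6 0.00, 0.20, 0.95; O6-H6 0.87, 0.59, 0.00; C4-C9 0.93, 0.25, 0.00; C9-O6 0.97, 1.17, 1.70. The reacting atoms C4, H6, O6 and C9 form a ring of four atoms at the transition state, with the hydroxyl hydrogen H6 lying between O6 and C4. For the ring bond C4-C9 and the carbon-hydrogen bond C4-H6 the computed orders show that among the bonds that form or break the one furthest along at the transition state is C4-C9, which breaks, at 73% of its change in bond order; the one least far along is C4-H6, which forms, at 21%. Over the bonds that form or break (C4-H6, O6-H6 and C4-C9), and not over those that only change their order, the synchronicity at the transition state comes to 0.63; at 1 all of them would have gone through the same share of their change in bond order. Added up over the changing bonds that end at one atom, the Wiberg orders at the reactant end of the path, at the transition state and at the product end come to: C4 (C4-H6 and C4-C9): 0.93, 0.45, 0.95, lowest at the transition state; C9 (C4-C9 and C9-O6): 1.90, 1.42, 1.70, lowest at the transition state. Lowest at the transition state, by 0.10 or more against both ends, in 95, neither lowest nor highest by that much in 5, highest in 0: that is how the sum of the orders of an atom's changing bonds stands in every 100 named atoms, in the steps computed for this set as this one was, that have two or more such bonds and are more negative at the transition state than at either end of the path; C4 is among the 95 with the lowest sum at the transition state. For this opening of the ring, with the hydroxyl hydrogen passing to the methyl-bearing carbon in the same step, the calculation gives a 56.8 kcal/mol barrier in electronic energy above the minimum at the reactant end of the path at ωB97M-V/def2-TZVP//B3LYP-D3(BJ)/def2-SVP in the gas phase.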